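In `[CH:6]#[C:3]OCC` the triple bond runs from C3, which carries an ethoxy group through its oxygen, to C6, which carries a hydrogen. In `[CH2-:1][N+:9]#[C:8]C` C8 carries a methyl group and C1 is a methylene end, with N9 between them. The reaction as drawn is `C[C:8]#[N+:9][CH2-:1].CCO[C:3]#[CH:6]>>CCO[C:3]1=[CH:6][CH2:1][N:9]=[C:8]1C`. Two bonds form, C8-C3 and C1-C6. The product `CCO[C:3]1=[CH:6][CH2:1][N:9]=[C:8]1C` holds a five-membered ring. The ethyl member replaces the ethoxy group with an ethyl group, as in `[CH:6]#[C:3]CC`, and leaves all else as drawn. The change sits directly on C3, an atom of one of the new bonds.

What should that group do to the barrier? The forecaster reasoned that C1 would be the nucleophilic end and C8 the electrophilic end, probably mistakenly, since the nucleophilic end of a simple nitrile ylide is usually the nitrile carbon, here C8. It thought the reaction should run fastest with an alkyne whose empty orbital lies low. The forecaster argued that an ethoxy group would raise that orbital and make C6 the more electron-rich carbon, while an ethyl group would leave the alkyne almost unpolarized. It reasoned that the orbital gap would widen and the charge match at C1-C6 would worsen. The forecaster expected the ethyl member to have the lower barrier, and it guessed a size for the gap.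

Energies are given in electronic energy at ωB97M-V/def2-TZVP//B3LYP-D3(BJ)/def2-SVP in the gas phase and a barrier is counted from the separated molecules, unless something else is named. The blind forecast that the ethyl member would have the lower barrier does not hold: the barrier in electronic energy above the separated molecules at ωB97M-V/def2-TZVP//B3LYP-D3(BJ)/def2-SVP in the gas phase for the ethyl member, 8.8 kcal/mol, is higher than that for the ethoxy member, 7.1 kcal/mol. On the size of the difference, the blind forecast of 3.0 kcal/mol for the gap by which the ethyl member would lie below the other, both barriers taken in electronic energy above the separated molecules at ωB97M-V/def2-TZVP//B3LYP-D3(BJ)/def2-SVP in the gas phase, came out 4.7 kcal/mol too large.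

What separates the two barriers? In the calculation, the barrier in electronic energy above the separated molecules at ωB97M-V/def2-TZVP//B3LYP-D3(BJ)/def2-SVP in the gas phase of the ethoxy member lies 1.7 kcal/mol below that of the ethyl member.

What do the two transition states look like? By bond order is meant the Wiberg bond order in the IAO basis, by charge the IAO charge, at B3LYP-D3(BJ)/def2-SVP. The transition state is early in both members.

The group stands on C3. The bond to ask about next is C8-C3. C8-C3 at the transition state of the ethyl member, 2.45 Å, is longer than that bond at the transition state of the ethoxy member, 2.30 Å.

Then comes C1-C6, at the hydrogen-bearing end of the alkyne. C1-C6 at the transition state of the ethyl member, 2.50 Å, is shorter than that bond at the transition state of the ethoxy member, 2.82 Å.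

How do the two bonds stand within each member? C1-C6 at the transition state of the ethyl member, 2.50 Å, is longer than C8-C3, 2.45 Å, and C1-C6 and C8-C3 are about equally far along at the transition state of the ethyl member. For the other member, C8-C3 at the transition state of the ethoxy member, 2.30 Å, is shorter than C1-C6, 2.82 Å.

What charges sit on the alkyne carbons? The charge on C3 at the transition state of the ethyl member, -0.05 e, is more negative than that at the transition state of the ethoxy member, 0.13 e, and the charge on C6 at the transition state of the ethyl member, -0.28 e, is more positive than that at the transition state of the ethoxy member, -0.38 e. The partner of C3 in the new bond carries a charge as well: the charge on C8 at the transition state of the ethyl member, 0.03 e, is more negative than that at the transition state of the ethoxy member, 0.07 e.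

Where does the step end? The reaction energy in electronic energy between the separate, relaxed molecules of the two sides at ωB97M-V/def2-TZVP//B3LYP-D3(BJ)/def2-SVP in the gas phase for the ethyl member, -96.4 kcal/mol, is higher than that for the ethoxy member, -107.0 kcal/mol.

Does the barrier go along with the C1-C6 distance at the transition state?

In this pair the lower barrier in electronic energy above the separated molecules at ωB97M-V/def2-TZVP//B3LYP-D3(BJ)/def2-SVP in the gas phase goes with the longer C1-C6 distance at the transition state.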